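In `C[N:2]1[CH2:3][C@:8](C)(c2ccc(Br)cc2)[C:5]1=O>>C[N:2]=[C:5]=O.C[C:8](c1ccc(Br)cc1)=[CH2:3]`, which bonds have to be made and broken, and between which atoms?

The step drawn here, read from left to right, is a [2+2] cycloreversion of a beta-lactam to an alkene and an isocyanate.

Two bonds have to break, C8-C5 and N2-C3, and no bond joins atoms that were apart on the left side. The left side is one molecule, `C[N:2]1[CH2:3][C@:8](C)(c2ccc(Br)cc2)[C:5]1=O`, built on a four-membered ring. Its carbonyl carbon is C5, its ring nitrogen is N2, and the link between those two is the amide bond of the lactam. N2 carries a methyl group. C3 is a methylene carbon with two hydrogens. C8 is a quaternary carbon and the one stereocentre of the molecule; a methyl group and a para-bromophenyl group stand on it. The right side is two molecules. One is methyl isocyanate, `C[N:2]=[C:5]=O`, and in it N2-C5 rises to a double bond. The other is the alkene `C[C:8](c1ccc(Br)cc1)=[CH2:3]`, and in it C8-C3 rises to a double bond. C3 is the methylene end of that alkene, and C8 is no longer a stereocentre.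

A single level serves throughout, B3LYP-D3(BJ)/def2-SVP in the gas phase, for geometries and harmonic frequencies too; the class is one in which one molecule becomes two; both reaction energies are taken between the separate, relaxed molecules of the two sides, the reactant side's energy being taken off the product side's; 298.15 K, every species an ideal gas at 1 atm; the entropy term means minus the temperature times the entropy of the product side less that of the reactant side, so lost entropy shows as a plus. For this step the calculation gives a reaction energy of 16.8 kcal/mol in electronic energy and of -0.4 kcal/mol in free energy: its correction is -17.2 kcal/mol. -14.6 kcal/mol is the entropy term by itself: splitting one molecule into two trades vibration for translation and rotation; zero-point energy and thermal enthalpy account for the other -2.6 kcal/mol of the correction. Over 8,900 computed steps of every class in which one molecule becomes two (up to 27 non-hydrogen atoms), the corrections have -15.2 kcal/mol as their median, and four in five of them lie from -17.1 kcal/mol to -13.4 kcal/mol; for a similar step of a class not counted here the rule by the count of molecules says: take 15.2 kcal/mol off its electronic reaction energy; margin 1.9 kcal/mol. That margin comes from the steps counted, most of which lose a small molecule, and does not hold for every class: many steps that split a molecule take off about 18 kcal/mol. In this class by itself 46 steps are counted: a median correction of -16.8 kcal/mol, with four in five from -17.9 kcal/mol to -16.2 kcal/mol; the step told here stands inside that range. The class's own rule puts the reaction energy in free energy of a further step of the class at its electronic reaction energy less 16.8 kcal/mol, margin 1.1 kcal/mol, and at least four in five of the counted corrections lie that near the median; it is the correction's spread that the margin measures: how accurate the reaction energy is at this level is another matter. Here the rule by the count of molecules yields 1.6 kcal/mol and the calculation -0.4 kcal/mol: a gap of 2.0 kcal/mol, outside that rule's margin of 1.9 kcal/mol. By the class's median, 16.8 kcal/mol less 16.8 kcal/mol, the estimate for this step is 0.0 kcal/mol: a gap of 0.4 kcal/mol to the computed -0.4 kcal/mol, inside the class's margin of 1.1 kcal/mol; here the class's rule comes nearer.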